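You have two molecules on the board, and the groups on their reacting atoms are the place to start: `C=[C-:4]/[NH+:7]=[C:3](\C)O.C[CH2:5]C>>C=[C:4]([NH:7][CH:3](C)O)[CH:5](C)C`. A carbon-carbon bond forms, a carbon-hydrogen bond forms, a carbon-hydrogen bond breaks and a carbon-nitrogen double bond becomes a single bond: this step and the other members of its class, steps that start from two molecules, taken from a public data set and computed anew, share this pattern of bonds. The sorting looks at the changing bonds and at which of them share an atom, at nothing beyond in the molecules; the members hold up to 10 non-hydrogen atoms.

What are you looking at on the left? The first molecule is a short open chain. Its C4 carries a formal negative charge and a double bond to a methylene end, and a single bond joins it to N7. N7 carries a formal positive charge and one hydrogen, and a double bond links it to C3. C3 bears a methyl group and a hydroxyl group. The second molecule is propane, and the atom to watch there is its central carbon, C5, which bears two methyl groups and the hydrogen H5.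

Which bonds change, and between which atoms? C5-H5 breaks. That hydrogen ends up on C3, where C3-H5 is a new bond, and C3-N7 drops to a single bond. The central carbon of propane ends up on C4, and C5-C4 is the other new bond. And what is new in the product? The formal charges are gone, C4 now bears an isopropyl group, and C3 now bears the former H5.

Measured from the separated molecules, the two barriers share one level, B3LYP-D3(BJ)/def2-SVP in the gas phase, which also gave geometries and harmonic frequencies; in this class two molecules meet at the saddle point. No vibration is ever at rest; what all of them keep at absolute zero is the zero-point energy, and its change enters the barrier. This step's barrier is 33.6 kcal/mol in electronic energy and 31.7 kcal/mol with zero-point energy: a correction of -1.9 kcal/mol. 64 steps of the class are counted: their median correction is -0.9 kcal/mol, and four of five run from -1.6 kcal/mol to -0.2 kcal/mol; this step's correction lies under that range. The rule to carry over: electronic barrier less 0.9 kcal/mol gives the barrier with zero-point energy, within 0.7 kcal/mol for at least four in five counted steps. Applied here the rule yields 32.7 kcal/mol, the calculation 31.7 kcal/mol; that leaves 1.0 kcal/mol, which is outside the margin.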